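What barrier and what transition state belong to the step `C[N-:1][N+:7]#[C:9]C(F)(F)F.CN(C)C(=O)[C:2](C)=[CH2:6]>>CN(C)C(=O)[C@@:2]1(C)[N:1](C)[N:7]=[C:9](C(F)(F)F)[CH2:6]1`?

The forecaster saw the structures, the bonds that change and the question, and it saw no number of the calculation. As drawn, from left to right, this step is a 1,3-dipolar cycloaddition of a nitrile imine to an alkene. Partner A is `C[N-:1][N+:7]#[C:9]C(F)(F)F`, which bears N1, N7 and C9, and partner B is `[CH2:6]=[C:2](C)C(=O)N(C)C`, which bears C2 and C6.

In partner A the methyl group stands on N1, N7 is the middle atom of the chain, and C9 carries the trifluoromethyl group. N1 is drawn with a negative formal charge and N7 with a positive one, and N7 is drawn triply bonded to C9. In partner B the double bond joins the terminal carbon C6 to C2, and C2 carries a methyl group and the dimethylamide group. Two bonds form, C9-C6 and N1-C2, and a ring of five atoms closes: C2, N1, N7, C9 and C6. In the product C6-C2 is drawn as a single bond and C9-N7 as a double bond.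

From these structures the forecaster expected the two new bonds to form out of step. It expected C9 to attack the terminal carbon C6. N1 should have the harder way to C2, past a methyl group and the amide group. The forecaster thought the amide group would activate the double bond only moderately. It reasoned that the two groups on C2 would add a cost at that carbon. The forecaster judged that the trifluoromethyl group would make partner A strongly electron-deficient. It argued that such a partner would still pair well enough with partner B. The forecaster concluded that the degree of bond formation at the transition state would be low and that the transition state would be early. The forecaster expected N1-C2 to be the longer of the two forming bonds. It guessed a length for each of them, and it guessed a figure for the barrier above the complex of the two partners.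

Now the calculation. The path runs in one stage, and the saddle point on it has a single imaginary frequency of 254i cm-1. The geometry of that saddle point comes next. The optimised structure has C9-C6 measuring 2.31 Å at the transition state. The forecast of 2.15 Å for C9-C6 is 0.16 Å shorter than the calculated value. For the other forming bond the same structure has N1-C2 measuring 2.59 Å. The forecast of 2.55 Å for N1-C2 is 0.04 Å shorter than the calculated value and counts as a hit. The finished ring has C9-C6 measuring 1.51 Å at the product end of the path and N1-C2 measuring 1.49 Å.

Charges are IAO charges and bond orders are Wiberg bond orders in the IAO basis, at B3LYP-D3(BJ)/def2-SVP. How far have the bonds come at the saddle point? The structure carries a C9-C6 bond order of 0.23 at the transition state and an N1-C2 bond order of 0.13. C9-C6 stands at 24% of its change in bond order, and N1-C2 stands at 14% of its change in bond order. On average the two forming bonds stand at 19% of their change in bond order. The bonds that the partners bring in stand at a C9-N7 bond order of 1.95, a C6-C2 bond order of 1.66 and an N1-N7 bond order of 1.57. The two forming bonds also show a synchronicity of 0.74 at the transition state, and of the stretching of the two forming bonds in the imaginary mode, C9-C6 makes up 81%. The blind forecast that the transition state would be early holds: the transition state is early.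

The last part of the answer concerns the orbitals and the energies. On the orbitals, the gap from the HOMO of partner B to the LUMO of partner A at B3LYP-D3(BJ)/def2-SVP, 5.2 eV, is smaller than the gap from the HOMO of partner A to the LUMO of partner B at B3LYP-D3(BJ)/def2-SVP, 6.5 eV. The setting, unless another is named: free energy (harmonic, 1 M), ωB97M-V/def2-TZVP//B3LYP-D3(BJ)/def2-SVP, the gas phase, with a barrier measured from the complex of the two partners. Reaching the shape of the saddle point has its price: the electronic distortion energy of partner B at B3LYP-D3(BJ)/def2-SVP in the gas phase, 4.1 kcal/mol, is smaller than that of partner A, 9.8 kcal/mol. Against that price stands an electronic interaction energy of -14.5 kcal/mol between the two distorted partners at the transition state at B3LYP-D3(BJ)/def2-SVP in the gas phase. Closing the ring comes with a -58.3 kcal/mol reaction energy at ωB97M-V/def2-TZVP//B3LYP-D3(BJ)/def2-SVP in the gas phase, in free energy (harmonic, 1 M), between the minima at the two ends of the path. The height of the step comes to a barrier of 13.3 kcal/mol at ωB97M-V/def2-TZVP//B3LYP-D3(BJ)/def2-SVP in the gas phase, in free energy (harmonic, 1 M), above the complex of the two partners. The blind forecast of 15.0 kcal/mol for the barrier in free energy (harmonic, 1 M) above the complex of the two partners at ωB97M-V/def2-TZVP//B3LYP-D3(BJ)/def2-SVP in the gas phase lies 1.7 kcal/mol over the calculated value and counts as a hit.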